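`CC(=O)[CH:9]=[N+:7]=[N-:6].CC[N:1]=[C:2](C)C`

One group is changed: C9 carries an acetyl group in `CC(=O)C=[N+]=[N-]` and an ethyl group in `CCC=[N+]=[N-]`. The partner in both reactions is `CCN=C(C)C`, and the acetyl reaction as drawn is `CC(=O)[CH:9]=[N+:7]=[N-:6].CC[N:1]=[C:2](C)C>>CC[N:1]1[N:6]=[N:7][C@H:9](C(C)=O)[C:2]1(C)C`. Two bonds form, C9-C2 and N6-N1, and a five-membered ring closes. C2-N1 drops to a single bond, and C9-N7 drops to a single bond. The changed group therefore stands directly on an atom that gains a bond.

For anyone planning to make these rings, three questions come up. What does swapping the group do to the barrier? Does it change what happens at C9-C2, the bond on its own carbon, or at N6-N1, across the ring? And where does each reaction end?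

Start with the barrier. Energies are given in electronic energy at ωB97M-V/def2-TZVP//B3LYP-D3(BJ)/def2-SVP in the gas phase and a barrier is counted from the separated molecules, unless something else is named. From the ethyl member to the acetyl member the barrier in electronic energy above the separated molecules at ωB97M-V/def2-TZVP//B3LYP-D3(BJ)/def2-SVP in the gas phase goes up by 5.1 kcal/mol, from 20.2 kcal/mol to 25.3 kcal/mol.

Now the two transition states, bond by bond. By bond order is meant the Wiberg bond order in the IAO basis, by charge the IAO charge, at B3LYP-D3(BJ)/def2-SVP. The bond to ask about to begin with is C9-C2, on the carbon that holds the changed group. In the ethyl reaction, C9-C2 is further along than N6-N1 at the transition state of the ethyl member. How far have the two new bonds come in each reaction, and what charge sits on C2, the partner's end of that bond? The two members are about the same in the mean share of their change in bond order that the two forming bonds have made and the charge on C2, all at the transition state.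

The charge on the carbon carrying the group is the next thing to check, and the charge on C9 at the transition state of the ethyl member, -0.13 e, is more positive than that at the transition state of the acetyl member, -0.18 e. Then come the two nitrogens joined by the other new bond: the charge on N6 at the transition state of the acetyl member, -0.01 e, is more positive than that at the transition state of the ethyl member, -0.04 e, and the charge on N1 at the transition state of the acetyl member, -0.30 e, is more positive than that at the transition state of the ethyl member, -0.33 e.

How evenly do the two new bonds change in each reaction? The synchronicity at the transition state of the acetyl member, 0.87, is larger than that at the transition state of the ethyl member, 0.77.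

Then there is the finished ring, with both new bonds in place. The reaction energy in electronic energy between the separate, relaxed molecules of the two sides at ωB97M-V/def2-TZVP//B3LYP-D3(BJ)/def2-SVP in the gas phase for the ethyl member, -30.9 kcal/mol, is lower than that for the acetyl member, -21.4 kcal/mol.

One pair of barriers remains, taken from the calculation that supplied the geometries. The barrier in electronic energy above the separated molecules at B3LYP-D3(BJ)/def2-SVP in the gas phase for the ethyl member, 16.8 kcal/mol, is lower than that for the acetyl member, 21.4 kcal/mol.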